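The forecaster thought of what the six-membered ring would have to give up on the way to the new bonds.

The step as drawn is `O=c1o[cH:2][cH:9][cH:8][c:1]1Cl.Br[C:7]#[CH:5]>>O=C1O[C@H:2]2[CH:9]=[CH:8][C@:1]1(Cl)[C:7](Br)=[CH:5]2`. As drawn, from left to right, this step is a Diels-Alder reaction of a 2-pyrone with an alkyne. Partner A is `O=c1o[cH:2][cH:9][cH:8][c:1]1Cl`, which bears C1, C2, C8 and C9, and partner B is `[CH:5]#[C:7]Br`, which bears C5 and C7. In the ring, C2 bears the ring oxygen and C1 bears the chlorine and stands next to the carbonyl carbon, with C9 and C8 linking the two. In the alkyne, C7 bears the bromine and C5 bears a hydrogen. The bonds that form are C1-C7 and C2-C5.

What should the climb cost? The forecaster reasoned that reaching the transition state would spend some of the delocalization of the ring. It expected the ends of the four-carbon stretch to bend out of plane toward the alkyne. The forecaster judged that an alkyne would be a poor partner here, since its linear carbons would have to bend and its second pi bond would stay unused. The bromine should lower the empty orbital of the alkyne somewhat, and the ring oxygen should raise the filled orbital of the ring, so the pairing should be workable. These costs and that pairing would fix the forecaster's number for the free-energy barrier above the complex.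

Which bond should run ahead? The forecaster mistakenly thought the ring oxygen would make C2 the electron-rich end of the four-carbon stretch, whereas a pi donor on C2 enriches the far end, C1. It reasoned that the unsubstituted C5 would be the readier electrophilic site. C2-C5 should then be the more advanced bond and the shorter one. The forecaster argued that the chlorine on C1 and the bromine on C7 would meet head-on, and that C1-C7 should lag and stay the longer one.

Where on the path should the saddle point lie? The forecaster judged that both bonds would still be well beyond their final lengths while the ring atoms would already have pyramidalized. It concluded that the transition state should sit in the middle of the path.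

Now the height of the climb. Unless something else is named, an energy here is a free energy (harmonic, 1 M) at ωB97M-V/def2-TZVP on geometries from B3LYP-D3(BJ)/def2-SVP in the gas phase, and a barrier is counted from the complex of the two partners. Keeping the structures of the saddle point and of the minima on both sides as B3LYP-D3(BJ)/def2-SVP gave them, the barrier in free energy (harmonic, 1 M) above the complex of the two partners in the gas phase is 26.2 kcal/mol at B3LYP-D3(BJ)/def2-SVP, 28.8 kcal/mol at B3LYP/6-31G(d), 27.8 kcal/mol at M06-2X/6-31G(d), 30.3 kcal/mol at ωB97X-D/def2-SVP and 30.1 kcal/mol at ωB97M-V/def2-TZVP. The blind forecast of 28.0 kcal/mol for the barrier in free energy (harmonic, 1 M) above the complex of the two partners at ωB97M-V/def2-TZVP//B3LYP-D3(BJ)/def2-SVP in the gas phase was 2.1 kcal/mol too low. Past the saddle point comes a reaction energy of -30.7 kcal/mol in free energy (harmonic, 1 M) between the minima at the two ends of the path at ωB97M-V/def2-TZVP//B3LYP-D3(BJ)/def2-SVP in the gas phase.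

Does anything lie between the two ends of the path? The saddle point has a single imaginary frequency of 483i cm-1. The path runs in one stage.

How long are the new bonds at that point? The optimised structure has C1-C7 measuring 2.49 Å at the transition state. The forecast of 2.42 Å for C1-C7 was 0.07 Å too short, which counts as a hit. On the side of the ring oxygen, the structure has C2-C5 measuring 2.10 Å. The forecast of 2.18 Å for C2-C5 was 0.08 Å too long, which counts as a hit. The finished bicycle has C1-C7 measuring 1.54 Å at the product end of the path and C2-C5 measuring 1.52 Å.

How far have the bonds come? Charges are IAO charges and bond orders are Wiberg bond orders in the IAO basis, at B3LYP-D3(BJ)/def2-SVP. The saddle point carries a bond order of 0.22 for C1-C7 at the transition state and a bond order of 0.39 for C2-C5. Inside the ring it carries a bond order of 1.44 for C8-C9, a bond order of 1.40 for C1-C8 and a bond order of 1.34 for C9-C2. C1-C7 has made 23% of its change in bond order, and C2-C5 has made 39% of its change in bond order. The two forming bonds have made 31% of their change in bond order on average. The blind forecast that the transition state would be central does not hold: the transition state is early.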